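In `Cl[C:5]#[N+:3][O-:1].COC(=O)c1cccc(/[CH:4]=[N:2]/C)c1>>COC(=O)c1cccc([C@H:4]2[O:1][N:3]=[C:5](Cl)[N:2]2C)c1`, the bonds that have to be made are C5-N2 and O1-C4, and the drawing breaks no bond outright. As drawn, from left to right, this step is a 1,3-dipolar cycloaddition of a nitrile oxide to an imine. The nitrile oxide `[O-:1][N+:3]#[C:5]Cl` has C5, N3 and O1 in a row. C5 carries a chlorine atom and a triple bond to N3, N3 bears a formal positive charge, and O1, the terminal atom, bears a formal negative charge. The imine `C/[N:2]=[CH:4]/c1cccc(C(=O)OC)c1` has its double bond between N2 and C4. N2 carries a methyl group. C4 carries one hydrogen and a benzene ring, and that ring bears a methyl ester group in the meta position to C4. The drawing places the methyl group and the benzene ring on opposite sides of the N2-C4 double bond. The carbon end of the nitrile oxide, C5, bonds to the imine nitrogen N2, and its oxygen end, O1, bonds to the imine carbon C4. C5-N3 drops to a double bond, and N2-C4 drops to a single bond. The product `COC(=O)c1cccc([C@H:4]2[O:1][N:3]=[C:5](Cl)[N:2]2C)c1` is uncharged as drawn, and what is new in it is a five-membered ring of O1, N3, C5, N2 and C4. In that ring C5 keeps its chlorine atom, and C4 is a stereocentre, drawn in one configuration. On geometries from B3LYP-D3(BJ)/def2-SVP throughout: electronic energies in the gas phase, with barriers from the separated molecules. This step's barrier is 10.5 kcal/mol at B3LYP/def2-SVP and 2.0 kcal/mol at B3LYP-D3(BJ)/def2-SVP: it moves by -8.5 kcal/mol. The moves of 76 steps computed alike in its class have the median -7.6 kcal/mol; eight of ten of those steps lie between -9.1 kcal/mol and -5.9 kcal/mol: this step lies inside that span. An estimate for a next step of the class computed alike: its barrier at B3LYP/def2-SVP and the class's median on top, 1.7 kcal/mol either way, for the barrier at B3LYP-D3(BJ)/def2-SVP; eight of ten or more of the counted steps bear that out. By themselves this step's two barriers differ by 8.5 kcal/mol; the sum comes to 2.9 kcal/mol with the median, 0.9 kcal/mol away: within the allowance. This step belongs to the 76 steps counted.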